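`F[C:9]([CH:10]=[C:8]=[O:5])=[O:2].[CH2:4]=[O:1]>>F[C:9]1=[CH:10][C:8](=[O:5])[O:1][CH2:4][O:2]1` and `Brc1ccc([C:9]([CH:10]=[C:8]=[O:5])=[O:2])cc1.[CH2:4]=[O:1]>>Brc1ccc([C:9]2=[CH:10][C:8](=[O:5])[O:1][CH2:4][O:2]2)cc1`.

One class holds both reactions shown: taken from left to right as drawn, either one is a [4+2] cycloaddition of an alpha-oxoketene with a carbonyl compound to a 1,3-dioxin-4-one.

The single change between the two structures: the group on C9, a fluorine atom in the fluoro member, a 4-bromophenyl ring in the 4-bromophenyl member. Left-hand side, either member: two separate molecules. One is the alpha-oxoketene, an open chain running O2, C9, C10, C8, O5, with O2 double-bonded to C9, C10 double-bonded to C8 and C8 double-bonded to O5. The other is formaldehyde, with C4 double-bonded to O1. Right-hand side: one molecule, a six-membered ring running C9, C10, C8, O1, C4, O2 and back to C9. Two bonds are new there: O2-C4 and C8-O1 form, and they close the ring. No left-hand bond is lost altogether; what goes is double-bond character. O2-C9 drops to a single bond, C10-C8 drops to a single bond, and C4-O1 drops to a single bond. C9-C10 rises to a double bond. So the changed group sits directly on an atom whose bonds change, on both sides: C9 holds O2 and C10 in the chain and stands between them in the ring. The fluorine is attached to C9 itself. In the 4-bromophenyl member, a ring carbon is attached to C9. The bromine stands further off, on the ring carbon opposite that one.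

Two reaction energies within 1.0 kcal/mol of each other are too close to call; otherwise the more negative one is named as the lower; either member's reaction energy is a difference between the separate, relaxed molecules of the two sides: right-hand side less left-hand side; what is compared throughout is the electronic reaction energy in the gas phase; reactants and products keep the structures optimised at B3LYP-D3(BJ)/def2-SVP, at whichever level their energy is computed.

At M06-2X/def2-TZVP the fluoro member shows a reaction energy of -25.0 kcal/mol, the 4-bromophenyl member one of -37.8 kcal/mol, so that the 4-bromophenyl member lies 12.8 kcal/mol lower.

The fluoro member's reaction energy at ωB97M-V/def2-TZVP amounts to -22.0 kcal/mol, the 4-bromophenyl member's to -34.9 kcal/mol; the 4-bromophenyl member's reaction energy is the lower of the two, by 12.9 kcal/mol.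

On paper, the 4-bromophenyl member's reaction forwards and the fluoro member's backwards add up to an exchange, whose energy is the 4-bromophenyl member's reaction energy less the fluoro member's.

On going from M06-2X/def2-TZVP to ωB97M-V/def2-TZVP the reaction energy of the fluoro member shifts by +3.0 kcal/mol, the one of the 4-bromophenyl member by +2.9 kcal/mol; the difference between the two changes by 0.1 kcal/mol, from -12.8 kcal/mol to -12.9 kcal/mol.

Within the class (824 counted pairs from 468 reactions), the median shift of a reaction energy is 1.9 kcal/mol in size, the median change of a difference 0.3 kcal/mol; eight in ten differences change by 0.5 kcal/mol or less; ranking is possible at M06-2X/def2-TZVP for 567 pairs: at ωB97M-V/def2-TZVP the ranking comes out the same in 527, opposite in none, too close to call in 40; this pair was itself counted.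

Given a further pair from this class, the difference at ωB97M-V/def2-TZVP can be put equal to the one at M06-2X/def2-TZVP, a rule that is off by 0.5 kcal/mol or less eight times out of ten; the lower member stays the lower in 527 of 567 pairs that can be ranked; one reaction energy alone shifts by 1.9 kcal/mol in the median, at least double the 0.3 kcal/mol of a difference; whether either level is right in itself, these counts do not say.

The rule, applied to this pair, misses by 0.1 kcal/mol, within the 0.5 kcal/mol allowed; the 4-bromophenyl member stays the lower member, at M06-2X/def2-TZVP and at ωB97M-V/def2-TZVP.

How often such an estimate holds was counted on some computed cases of the class; for further cases it may hold less often.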